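Bonds to deal with in `COC[C@@H]1[C@@H](C(=O)OC)[C@H:1]2[CH:5]=[CH:7][C@@H:6]1[N:4]=[N:2]2>>COC[C@@H]1[C@@H](C(=O)OC)[CH:1]=[CH:5][CH:7]=[CH:6]1.[N:4]#[N:2]`: C6-N4 and N2-C1 break, and no pair of atoms that was apart gets joined. The reactant is a cyclic azo compound, and its carbon atoms outside the two side groups make up one ring of six. Three paths link C1 and C6 in the drawing: one through N2 and N4, which share a double bond; one through C5 and C7, which share the one carbon-carbon double bond; and one through two saturated, unlabelled ring carbons. Those two saturated carbons are bonded to each other and each carries one hydrogen. The one attached to C1 bears the methyl ester group, and the one attached to C6 bears the methoxymethyl group. C1 and C6 each carry one hydrogen too, and both are stereocentres in the reactant. In the step as drawn, N4-N2 rises to a triple bond and that pair of atoms leaves as dinitrogen. In the carbon ring, C1-C5 rises to a double bond, C6-C7 rises to a double bond, and C5-C7 drops to a single bond. The organic product is a cyclohexadiene, in which C1 and C6 now bear no nitrogen and are stereocentres no longer.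

Of this reaction's class 49 reactions are computed by us and summarised on a card (the numbers of one class's reactions, counted together); each is, as drawn, a retro-Diels-Alder loss of dinitrogen from the bridged adduct of an azine and an alkene or allene; all of them start from the adduct of 3-methyl-1,2,4,5-tetrazine, pyridazine or a 1,2,4-triazine, and a monosubstituted alkene, an (E)-1,2-disubstituted alkene, a 1,1-disubstituted or trisubstituted alkene, or a cyclopropene; in all they have 14 to 17 non-hydrogen atoms. Measured from the minimum at the reactant end of the path, every barrier here is an electronic energy at ωB97M-V/def2-TZVP//B3LYP-D3(BJ)/def2-SVP in the gas phase. The card's barriers have a median of 11.2 kcal/mol; eight of ten lie between 9.3 kcal/mol and 12.3 kcal/mol. Estimating each member by the median of all the others gives a mean absolute error of 1.3 kcal/mol, and 88% of the members come out within two kcal/mol. Without this reaction in the count the card's median, its estimate, is 11.2 kcal/mol. Computed for this reaction itself, the barrier is 10.1 kcal/mol. This barrier lies inside the span in which eight of ten of the card's barriers lie. The estimate stands 1.1 kcal/mol too high, which is about as large as the 1.3 kcal/mol that the card errs by on the mean. For the two breaking bonds the card keeps two counts: one of the shorter and one of the longer in each reaction; at the saddle point, for one breaking bond the card's middle eight tenths run from 1.77 Å to 1.82 Å (C6-N4, set beside the card's shorter ones; the two are equally long here), the card's estimate is 1.80 Å, the calculated length 1.82 Å; for the other breaking bond the card's middle eight tenths run from 1.81 Å to 1.86 Å (N2-C1, set beside the card's longer ones), the card's estimate is 1.83 Å, the calculated length 1.82 Å.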